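The forecaster thought at once of an amine adding to an alkene within one molecule. The starting material is `[H]/N=C(/N)C(N)=C(C)C`, with labels `[H]/N=[C:6](\[C:1](N)=[C:3](C)C)[NH2:9]`. N9 is the amino nitrogen on C6, and C3 is the alkene carbon that carries two methyl groups. C3 is joined to C1, C1 to C6 and C6 to N9, so a new bond C3-N9 closes a ring of four atoms. As drawn, the product `[H]/N=[C:6]1/[NH2+:9][C:3](C)(C)[C-:1]1N` has a positive formal charge on N9 and a negative one on C1.

The forecaster reasoned that the product would be a small ring with separated charges that nothing around it could steady. It reasoned that the negative charge on C1 would be poorly housed, since the amino group there should push electrons toward it. The forecaster thought that only C6 with its imine nitrogen could take up some of that charge. It reasoned that C3 would become a quaternary carbon and should have little wish to accept a nucleophile. From a costly product the forecaster inferred that the transition state would be late and should look like the product. The new bond was expected to be largely made there, with a length close to its final value. The forecaster argued that the price of charge separation and ring closure would have to be paid before the bond is in place, so the barrier should be very high for an addition.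

Now to what the calculation gives, geometry to begin with. In the calculation, the path has a single stage. The saddle point shows C3-N9 at 1.89 Å at the transition state, and the closed ring has C3-N9 at 1.54 Å at the product end of the path. The bond at the transition state is thus longer than the qualitative guess of a length close to its final value would suggest. A word on definitions: bond orders are Wiberg bond orders in the IAO basis and charges are IAO charges. The calculation gives C3-N9 with a bond order of 0.54 at the transition state, and C3-N9 stands at 61% of its change in bond order. Around the ring it finds C1-C3 with a bond order of 1.14, C1-C6 with a bond order of 1.29 and C6-N9 with a bond order of 0.90. For the carbon under attack the calculation gives a charge of -0.04 e on C3 at the reactant end of the path and a charge of 0.20 e on C3 at the transition state. For the attacking nitrogen it gives a charge of -0.48 e on N9 at the reactant end of the path and a charge of -0.36 e on N9 at the transition state.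

How high is the climb? On conventions: unless something else is named, an energy here is an electronic energy at B3LYP-D3(BJ)/def2-SVP in the gas phase, and a barrier is counted from the minimum at the reactant end of the path. The calculation gives a 63.7 kcal/mol barrier in electronic energy above the minimum at the reactant end of the path at B3LYP-D3(BJ)/def2-SVP in the gas phase. For the ring closure as a whole it gives a reaction energy of 52.1 kcal/mol in electronic energy between the minima at the two ends of the path at B3LYP-D3(BJ)/def2-SVP in the gas phase.

The guesses can now be taken one at a time. On the new bond: the blind forecast of 1.95 Å for C3-N9 at the transition state came out 0.06 Å too long, which counts as a hit. On the place of the saddle point along the path: the blind forecast that the transition state would be late holds: this is a late transition state. On the height: the blind forecast of 45.0 kcal/mol for the barrier in electronic energy above the minimum at the reactant end of the path at B3LYP-D3(BJ)/def2-SVP in the gas phase came out 18.7 kcal/mol too low.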